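`CC[C@H]1[C@H]([N+](=O)[O-])[C@@:5]2(C)[N:8]=[CH:7][C@@H:9]1[N:4]=[N:1]2`

C5 carries a methyl group and is bonded to the carbon bearing the nitro group; C9 carries a hydrogen and is bonded to the carbon bearing the ethyl group. C5 and C9 are the bridgeheads of the cage `CC[C@@H]1[C@@H:9]2[CH:7]=[N:8][C@@:5](C)([N:1]=[N:4]2)[C@H]1[N+](=O)[O-]`. Three bridges join them: the imine unit of N8 and C7, the azo unit of N1 and N4, and the saturated pair of carbons with the nitro and ethyl groups. C5-N1 and N4-C9 break, and N1 and N4 leave as dinitrogen. The product ring `CC[C@@H]1[CH:9]=[CH:7][N:8]=[C:5](C)[C@H]1[N+](=O)[O-]` has six members. In it, C5-N8 rises to a double bond, C9-C7 rises to a double bond, and C7-N8 drops to a single bond.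

The forecaster reasoned that the imine bridge already present in the reactant would stabilise the transition state. The nitro group next to C5 should slightly weaken C5-N1 and ease the initial stretch. The forecaster expected the triple bond of dinitrogen and the conjugated ring to make the step exothermic.

The question now is how high the saddle point lies. Unless something else is named, an energy here is an electronic energy at ωB97M-V/def2-TZVP on geometries from B3LYP-D3(BJ)/def2-SVP in the gas phase, and a barrier is counted from the reactant at its lowest located minimum. The calculation gives a 10.0 kcal/mol barrier in electronic energy above the reactant at its lowest located minimum at ωB97M-V/def2-TZVP//B3LYP-D3(BJ)/def2-SVP in the gas phase. On the height of this climb, the blind forecast of 24.0 kcal/mol for the barrier in electronic energy above the reactant at its lowest located minimum at ωB97M-V/def2-TZVP//B3LYP-D3(BJ)/def2-SVP in the gas phase lies 14.0 kcal/mol over the calculated value.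

One saddle point can be quoted in several kinds of energy. Zero-point energy is the vibrational energy that a molecule retains even in its lowest vibrational state. With this term included, the step has an 8.2 kcal/mol barrier in electronic energy with zero-point energy above the reactant at its lowest located minimum at ωB97M-V/def2-TZVP//B3LYP-D3(BJ)/def2-SVP in the gas phase. The next kind of energy brings an 8.4 kcal/mol barrier in enthalpy above the reactant at its lowest located minimum at ωB97M-V/def2-TZVP//B3LYP-D3(BJ)/def2-SVP in the gas phase. The harmonic treatment then yields an 8.1 kcal/mol barrier in free energy (harmonic, 1 atm) above the reactant at its lowest located minimum at ωB97M-V/def2-TZVP//B3LYP-D3(BJ)/def2-SVP in the gas phase. Treating the low modes after Grimme yields an 8.0 kcal/mol barrier in free energy (low modes after Grimme, 1 atm) above the reactant at its lowest located minimum at ωB97M-V/def2-TZVP//B3LYP-D3(BJ)/def2-SVP in the gas phase. The molar standard state appears in an 8.1 kcal/mol barrier in free energy (harmonic, 1 M) above the reactant at its lowest located minimum at ωB97M-V/def2-TZVP//B3LYP-D3(BJ)/def2-SVP in the gas phase. With the low modes after Grimme, the same standard state appears in an 8.0 kcal/mol barrier in free energy (low modes after Grimme, 1 M) above the reactant at its lowest located minimum at ωB97M-V/def2-TZVP//B3LYP-D3(BJ)/def2-SVP in the gas phase.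

The path also has a starting point of its own, the minimum at its reactant end, and counting from there gives a 10.0 kcal/mol barrier in electronic energy above the minimum at the reactant end of the path at ωB97M-V/def2-TZVP//B3LYP-D3(BJ)/def2-SVP in the gas phase.

The last question concerns the whole step, for which the calculation has a -34.6 kcal/mol reaction energy in electronic energy between the separate, relaxed molecules of the two sides at ωB97M-V/def2-TZVP//B3LYP-D3(BJ)/def2-SVP in the gas phase. The blind forecast of -48.0 kcal/mol for the reaction energy in electronic energy between the separate, relaxed molecules of the two sides at ωB97M-V/def2-TZVP//B3LYP-D3(BJ)/def2-SVP in the gas phase lies 13.4 kcal/mol under the calculated value.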